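`C[B:6](C)[O:3][CH:4]=[CH2:9].C[C@@H](C(F)(F)F)[CH:5]=[O:1]`

Which bonds have to be made and broken: C9-C5, B6-O1, O3-B6? Look at the step as drawn: `C[B:6](C)[O:3][CH:4]=[CH2:9].C[C@@H](C(F)(F)F)[CH:5]=[O:1]>>C[C@@H](C(F)(F)F)[C@@H:5]([CH2:9][CH:4]=[O:3])[O:1][B:6](C)C`. The step drawn here, read from left to right, is an aldol addition of a boron enolate to an aldehyde over a ring of six in which boron passes from the enolate's oxygen to the aldehyde's.

What do you have on the left? Two molecules. The first, `[CH2:9]=[CH:4][O:3][B:6](C)C`, is the enolate: a vinyl group sits on O3, O3 is joined to B6, and B6 carries two methyl groups. The second, `C[C@H]([CH:5]=[O:1])C(F)(F)F`, is the aldehyde, with C5 double-bonded to O1. The carbon next to C5 is a stereocentre and carries a methyl group and a trifluoromethyl group. And on the right? One molecule, `C[B:6](C)[O:1][C@H:5]([CH2:9][CH:4]=[O:3])[C@@H](C)C(F)(F)F`. Which bonds are new there? C9-C5 is a new bond, joining the terminal carbon of the enolate to the aldehyde carbon. B6-O1 is a new bond as well, and it puts boron on the oxygen of the aldehyde. What is gone? O3-B6 breaks, and O3 is left bonded to carbon alone. What becomes of the double bonds? C4-O3 rises to a double bond, and C4 is the aldehyde carbon of the product. C9-C4 drops to a single bond, and O1-C5 drops to a single bond. C5 is drawn as a stereocentre in the product, adjacent to the one that the aldehyde brought with it.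

Geometries, harmonic frequencies and energies are all computed at B3LYP-D3(BJ)/def2-SVP in the gas phase; both reaction energies are taken between the separate, relaxed molecules of the two sides, the reactant side's energy being taken off the product side's; the class is one in which two molecules become one; free energies are for ideal gases at 298.15 K, each species at 1 atm; the entropy term of a correction is minus that temperature times the change of entropy, so a loss of entropy gives it a plus sign. In electronic energy the reaction energy is -30.0 kcal/mol, in free energy -13.6 kcal/mol: this step's correction comes to +16.4 kcal/mol. The entropy term alone comes to +13.6 kcal/mol: the product is one molecule where two moved and turned freely, and that motion is now vibration; the remaining +2.8 kcal/mol of the correction comes from zero-point energy and thermal enthalpy. Across all classes, over 30,148 computed steps in which two molecules become one (none larger than 28 non-hydrogen atoms), the correction has a median of +18.1 kcal/mol, and four in five lie between +16.0 kcal/mol and +19.8 kcal/mol; so the rule by the count of molecules reads, for a step of no known class: its electronic reaction energy plus 18.1 kcal/mol, with 2.1 kcal/mol as the margin. The margin is too narrow for some kinds of joining, though, whose correction is only about 15 kcal/mol. For the 70 steps counted in this class alone the correction has a median of +16.3 kcal/mol and spans +15.0 kcal/mol to +16.9 kcal/mol in four cases of five; the step told here stands inside that range. The reaction energy in free energy of a further step of this class is estimated as its electronic reaction energy plus 16.3 kcal/mol, the margin being 1.3 kcal/mol, and at least four in five of the counted corrections lie that near the median; the margins told here describe the correction's spread, not the reaction energy's accuracy. Here the rule by the count of molecules yields -11.9 kcal/mol and the calculation -13.6 kcal/mol: a gap of 1.7 kcal/mol, inside that rule's margin of 2.1 kcal/mol. Worked with the class's median, -30.0 kcal/mol plus 16.3 kcal/mol comes to -13.7 kcal/mol, which lies 0.1 kcal/mol from the computed -13.6 kcal/mol, inside the class's margin of 1.3 kcal/mol; here the class's rule comes nearer.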